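Two alkenes differ in one group and meet the same molecule, `[CH:9]#[N+:2][CH2-:8]`, whose carbon ends are C9 and C8, joined through N2. In the methoxycarbonyloxy member the alkene is `COC(=O)O[CH:1]=[CH2:6]`: the methoxycarbonyloxy group stands on C1 through an oxygen atom. In the cyanomethyl member the alkene is `N#CC[CH:1]=[CH2:6]`: a cyanomethyl group stands on C1 through its methylene carbon. C6, the other end of the double bond, carries only hydrogens in both alkenes. The reaction as drawn is `[CH:9]#[N+:2][CH2-:8].COC(=O)O[CH:1]=[CH2:6]>>COC(=O)O[C@@H:1]1[CH:9]=[N:2][CH2:8][CH2:6]1`, with C9-C1 and C8-C6 as the two new bonds. The product `COC(=O)O[C@@H:1]1[CH:9]=[N:2][CH2:8][CH2:6]1` holds a five-membered ring, and `N#CC[C@H:1]1[CH:9]=[N:2][CH2:8][CH2:6]1` holds the same ring with the cyanomethyl group in place of the methoxycarbonyloxy group. The change sits directly on a reacting atom: C1 receives a new bond, and the group stands next to C6. How high is the barrier in each member? Which new bond does the exchange touch, and what charge sits on C1 at the saddle point?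

For the energies that now enter, unless the sentence names something else, read every energy as electronic energy at ωB97M-V/def2-TZVP on geometries from B3LYP-D3(BJ)/def2-SVP in the gas phase and every barrier as measured from the separated molecules. In the calculation, going from the cyanomethyl member to the methoxycarbonyloxy member raises the barrier in electronic energy above the separated molecules at ωB97M-V/def2-TZVP//B3LYP-D3(BJ)/def2-SVP in the gas phase by 2.1 kcal/mol, from 5.0 kcal/mol to 7.1 kcal/mol. For the structures at the top of each path, by bond order is meant the Wiberg bond order in the IAO basis, by charge the IAO charge, at B3LYP-D3(BJ)/def2-SVP. The transition state is early in both members.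

The carbon that carries the group is the place to begin. At that carbon the structures show C9-C1 measuring 2.42 Å at the transition state of the cyanomethyl member and C9-C1 measuring 2.39 Å at the transition state of the methoxycarbonyloxy member. The other new bond ends on C6, the neighbour of C1. There, C8-C6 at the transition state of the cyanomethyl member, 2.40 Å, is shorter than that bond at the transition state of the methoxycarbonyloxy member, 2.45 Å. How evenly do the two new bonds grow within each member? Inside each saddle point, C9-C1 at the transition state of the cyanomethyl member, 2.42 Å, and C8-C6, 2.40 Å, are about the same, and C9-C1 at the transition state of the methoxycarbonyloxy member, 2.39 Å, is shorter than C8-C6, 2.45 Å. In terms of progress, C8-C6 and C9-C1 are about equally far along at the transition state of the cyanomethyl member, and C8-C6 and C9-C1 are about equally far along at the transition state of the methoxycarbonyloxy member.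

The charges on the two alkene carbons come next. The charge on C1 at the transition state of the methoxycarbonyloxy member, 0.04 e, is more positive than that at the transition state of the cyanomethyl member, -0.14 e, and the charge on C6 at the transition state of the methoxycarbonyloxy member, -0.35 e, is more negative than that at the transition state of the cyanomethyl member, -0.32 e. At the carbons of the other molecule, the two members are about the same in the charge on C9 and the charge on C8, all at the transition state. The step ends in the two ring products: the reaction energy in electronic energy between the separate, relaxed molecules of the two sides at ωB97M-V/def2-TZVP//B3LYP-D3(BJ)/def2-SVP in the gas phase for the cyanomethyl member, -76.2 kcal/mol, and that for the methoxycarbonyloxy member, -76.0 kcal/mol, are about the same. One further comparison of the two barriers remains: the barrier in electronic energy above the separated molecules at B3LYP-D3(BJ)/def2-SVP in the gas phase for the cyanomethyl member, 2.4 kcal/mol, is lower than that for the methoxycarbonyloxy member, 4.6 kcal/mol.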